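Let us start with what we can read off the board. In `N#C[c:2]1[cH:3][cH:5]o[cH:7]1` the cyano group sits on C2, which lies between C3 and C7, and the ring oxygen is joined to C5 and C7. In `[CH2:4]=[CH:9]C(=O)C(F)(F)F` the trifluoromethyl ketone sits on C9, and C4 is the methylene end of the double bond. Two bonds must form, C5-C9 and C7-C4. C9-C4 drops to a single bond, and C3-C2 rises to a double bond.

The step drawn here, read from left to right, is a Diels-Alder reaction.

From these structures one would expect a reluctant pair. The forecaster reasoned that the cyano group would drain the ring and that the ketone would leave the alkene electron-poor. It expected only a weak orbital match from two such partners. The forecaster thought the ring would have to surrender its aromatic stabilization, and it expected this cost and the mismatch to push the barrier up. For the reaction energy the forecaster reasoned that the same lost stabilization and the tension of the bridged product would limit what the new sigma bonds release.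

We need a convention on the board now: unless something else is named, an energy here is an electronic energy at ωB97M-V/def2-TZVP on geometries from B3LYP-D3(BJ)/def2-SVP in the gas phase, and a barrier is counted from the separated molecules.

The saddle point we want is endo, with the ketone's carbonyl group s-cis to the reacting C9-C4 double bond and with the reacting atoms in a ring of six atoms. For the climb to it, the calculation gives a barrier in electronic energy above the separated molecules at ωB97M-V/def2-TZVP//B3LYP-D3(BJ)/def2-SVP in the gas phase that comes to 15.1 kcal/mol. The blind forecast of 24.0 kcal/mol for the barrier in electronic energy above the separated molecules at ωB97M-V/def2-TZVP//B3LYP-D3(BJ)/def2-SVP in the gas phase was 8.9 kcal/mol too high.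

At the far end of the path we write down a -13.9 kcal/mol reaction energy in electronic energy between the separate, relaxed molecules of the two sides at ωB97M-V/def2-TZVP//B3LYP-D3(BJ)/def2-SVP in the gas phase. The blind forecast of -9.0 kcal/mol for the reaction energy in electronic energy between the separate, relaxed molecules of the two sides at ωB97M-V/def2-TZVP//B3LYP-D3(BJ)/def2-SVP in the gas phase was 4.9 kcal/mol too high.

Now we walk through the kinds of energy, staying with the same saddle point. With zero-point energy in the count, we have a barrier in electronic energy with zero-point energy above the separated molecules at ωB97M-V/def2-TZVP//B3LYP-D3(BJ)/def2-SVP in the gas phase that comes to 16.5 kcal/mol. Going on to enthalpy, we write a barrier in enthalpy above the separated molecules at ωB97M-V/def2-TZVP//B3LYP-D3(BJ)/def2-SVP in the gas phase that comes to 15.9 kcal/mol. Next on the board is a barrier in free energy (harmonic, 1 atm) above the separated molecules at ωB97M-V/def2-TZVP//B3LYP-D3(BJ)/def2-SVP in the gas phase that comes to 29.9 kcal/mol.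

The soft vibrations deserve a word. The treatment after Grimme gives each vibration an entropy between that of a harmonic oscillator and that of a free rotor, the softer the vibration the closer to the rotor, while zero-point energy and enthalpy stay harmonic. With that treatment we arrive at a barrier in free energy (low modes after Grimme, 1 atm) above the separated molecules at ωB97M-V/def2-TZVP//B3LYP-D3(BJ)/def2-SVP in the gas phase that comes to 30.6 kcal/mol.

The last switch is the standard state, which brings us to a barrier in free energy (harmonic, 1 M) above the separated molecules at ωB97M-V/def2-TZVP//B3LYP-D3(BJ)/def2-SVP in the gas phase that comes to 28.0 kcal/mol. Keeping that standard state and taking the low modes after Grimme, we reach a barrier in free energy (low modes after Grimme, 1 M) above the separated molecules at ωB97M-V/def2-TZVP//B3LYP-D3(BJ)/def2-SVP in the gas phase that comes to 28.7 kcal/mol.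

One question remains: from where do we count? Counted from the complex of the two partners the barrier in electronic energy at B3LYP-D3(BJ)/def2-SVP in the gas phase is 6.8 kcal/mol higher than counted from the separated molecules. Keep basis-set superposition in mind: with a double-zeta basis, partners that sit close use each other's basis functions, so the complex and the saddle point both come out a few kcal/mol too low relative to the separated molecules.

The calculation also has a barrier in electronic energy above the complex of the two partners at ωB97M-V/def2-TZVP//B3LYP-D3(BJ)/def2-SVP in the gas phase that comes to 19.6 kcal/mol. Beside it we write a barrier in free energy (low modes after Grimme, 1 M) above the complex of the two partners at ωB97M-V/def2-TZVP//B3LYP-D3(BJ)/def2-SVP in the gas phase that comes to 22.2 kcal/mol.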